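`O=[S@@:7](c1ccccc1)[O:4][CH2:6][C:5](c1ccco1)=[CH2:3]`

Start with what sits around the reacting atoms. S7 bears a phenyl ring and a doubly bonded oxygen, and it is joined through O4 to the methylene carbon C6. C6 sits on C5, which also carries a furan ring and the terminal methylene carbon C3. The step as drawn is `O=[S@@:7](c1ccccc1)[O:4][CH2:6][C:5](c1ccco1)=[CH2:3]>>O=[S:7](c1ccccc1)([CH2:3][C:5](c1ccco1)=[CH2:6])=[O:4]`. As drawn, from left to right, this step is a [2,3] rearrangement of an allyl sulfinate to an allyl sulfone. C3-S7 forms and C6-O4 breaks, while C5-C6 and O4-S7 rise to double bonds and C3-C5 drops to a single bond. At the transition state the reacting atoms form a ring of five atoms.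

How high is the saddle point between these two structures? And what becomes of that height as the kind of energy or the starting point of the count is changed?

To put a figure on it, energies are given in electronic energy at ωB97M-V/def2-TZVP//B3LYP-D3(BJ)/def2-SVP in the gas phase and a barrier is counted from the reactant at its lowest located minimum, unless something else is named. On that footing the calculation gives a barrier of 39.5 kcal/mol in electronic energy above the reactant at its lowest located minimum at ωB97M-V/def2-TZVP//B3LYP-D3(BJ)/def2-SVP in the gas phase. The first correction to that bare figure is zero-point energy, and with it the step shows a barrier of 38.0 kcal/mol in electronic energy with zero-point energy above the reactant at its lowest located minimum at ωB97M-V/def2-TZVP//B3LYP-D3(BJ)/def2-SVP in the gas phase. Moving on to enthalpy, the step has a barrier of 37.8 kcal/mol in enthalpy above the reactant at its lowest located minimum at ωB97M-V/def2-TZVP//B3LYP-D3(BJ)/def2-SVP in the gas phase. Free energy is the next kind, and the harmonic treatment yields a barrier of 38.1 kcal/mol in free energy (harmonic, 1 atm) above the reactant at its lowest located minimum at ωB97M-V/def2-TZVP//B3LYP-D3(BJ)/def2-SVP in the gas phase. The treatment of the low modes comes next, and the step then carries a barrier of 38.4 kcal/mol in free energy (low modes after Grimme, 1 atm) above the reactant at its lowest located minimum at ωB97M-V/def2-TZVP//B3LYP-D3(BJ)/def2-SVP in the gas phase.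

For a dissolved substance, the standard state is the fixed concentration at which its free energy is counted. On that concentration scale the harmonic treatment gives a barrier of 38.1 kcal/mol in free energy (harmonic, 1 M) above the reactant at its lowest located minimum at ωB97M-V/def2-TZVP//B3LYP-D3(BJ)/def2-SVP in the gas phase. The low-mode treatment on the same scale gives a barrier of 38.4 kcal/mol in free energy (low modes after Grimme, 1 M) above the reactant at its lowest located minimum at ωB97M-V/def2-TZVP//B3LYP-D3(BJ)/def2-SVP in the gas phase.

From where is the count made? So far every figure has started from the same zero. The minimum at the reactant end of the path is a starting point of its own, and back in electronic energy the step shows a barrier of 36.3 kcal/mol in electronic energy above the minimum at the reactant end of the path at ωB97M-V/def2-TZVP//B3LYP-D3(BJ)/def2-SVP in the gas phase.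

Where does the step lead?

The step has a reaction energy that comes to 3.4 kcal/mol in electronic energy between the minima at the two ends of the path at B3LYP-D3(BJ)/def2-SVP in the gas phase. It also has a reaction energy that comes to -11.0 kcal/mol in electronic energy between the minima at the two ends of the path at ωB97M-V/def2-TZVP//B3LYP-D3(BJ)/def2-SVP in the gas phase.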